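What sits on the reacting atoms? In `N[CH:1](O)[CH3:6]` the carbon C1 carries an amino group, a hydroxyl group, the hydrogen H1 and the methyl carbon C6, and H6 is one of the hydrogens of C6. In `C[CH:2]=[CH2:7]` the double bond joins C2, which bears a methyl group, to the unsubstituted end C7.

Which bonds must change? H1-C1 breaks and H6-C6 breaks on the aminoalcohol. C2-H1 forms and C7-H6 forms on the alkene. C1-C6 rises to a double bond, and C2-C7 drops to a single bond. The products are `[CH2:6]=[C:1](N)O` and `C[CH2:2][CH3:7]`. The reacting atoms C1, C6, H6, C7, C2 and H1 form a ring of six atoms at the transition state.

What would one expect from the drawing alone? The forecaster reasoned that the lone pairs on nitrogen and oxygen weaken the bond from C1 to H1, so that H1 should move first. It reasoned that H6 leaves a plain methyl carbon, and it expected this second transfer to be the costlier one and to come afterwards. The forecaster thought that the polarised donor fragment would loosen H6 from C6 before the new bond to C7 is made. Such a staggered motion of the two hydrogens should, the forecaster argued, give a path in two stages through one saddle point. The saddle point itself was expected to be central, because the forecaster pictured it as balanced between two reorganising bonds to hydrogen. For the height, the forecaster reasoned that two strong bonds to hydrogen must be given up, while it thought that the heteroatoms and the conjugated product would bring the cost down.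

Two conventions are needed now. For the energies, the level is B3LYP-D3(BJ)/def2-SVP in the gas phase and the energies are given in electronic energy, unless something else is named; a barrier is counted from the complex of the two partners. For the bonds, by bond order is meant the Wiberg bond order in the IAO basis, by charge the IAO charge.

Where do the two hydrogens stand at the reactant end of the path? In the calculation, at 1% of the stretch of the path in which the bonds change the electronic energy at B3LYP-D3(BJ)/def2-SVP in the gas phase is 19.3 kcal/mol above the complex of the two partners, with C2-H1 at 1.78 Å (bond order 0.07), C7-H6 at 2.04 Å (0.04), H1-C1 at 1.09 Å (0.86), H6-C6 at 1.10 Å (0.93).

Where is the top? Along the same scale, the transition state lies at 56% of the stretch of the path in which the bonds change. The blind forecast that the transition state would be central holds: judged by how far the bond changes have come, the transition state is central.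

How do the two transfers compare at that top? On the alkene side, C2-H1 is further along than C7-H6 at the transition state. On the aminoalcohol side, at the transition state, H1-C1 is further along than H6-C6.

And along the whole path? For the hydrogen H1, H1-C1 reaches half of its change at 53% of the stretch of the path in which the bonds change, and C2-H1 reaches half of its change at 53% of that stretch. For the hydrogen H6, H6-C6 reaches half of its change at 59% of that stretch, and C7-H6 reaches half of its change at 59% of that stretch. Now the sequence at H6: the blind forecast that H6-C6 would change before C7-H6 along the path stays open: the calculation does not settle it. As to the shape of the path, the forecast that the path would run in two stages does not hold: along the path the bonds change in one stage.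

What remains to look at is the product end, where both hydrogens are to be sought on the former alkene carbons. There at 98% of the stretch of the path in which the bonds change the electronic energy at B3LYP-D3(BJ)/def2-SVP in the gas phase is 15.6 kcal/mol above the complex of the two partners, with C2-H1 at 1.08 Å (bond order 0.90), C7-H6 at 1.10 Å (0.90), H1-C1 at 1.86 Å (0.05), H6-C6 at 1.87 Å (0.06).

How high is the climb? The saddle point stands for a 48.9 kcal/mol barrier in electronic energy above the complex of the two partners at B3LYP-D3(BJ)/def2-SVP in the gas phase. On the same geometries the second level yields a 57.7 kcal/mol barrier in electronic energy above the complex of the two partners at ωB97M-V/def2-TZVP//B3LYP-D3(BJ)/def2-SVP in the gas phase. Concerning the height, the blind forecast of 42.0 kcal/mol for the barrier in electronic energy above the complex of the two partners at B3LYP-D3(BJ)/def2-SVP in the gas phase was 6.9 kcal/mol too low.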